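Let us begin with the board, where we have the step as drawn: `COC(=O)[C@]1(SC)C[C@H:9]2[CH:8]=[CH:3][C@@H:7]1[N:5]=[N:1]2>>COC(=O)[C@]1(SC)C[CH:9]=[CH:8][CH:3]=[CH:7]1.[N:1]#[N:5]`. Look first at what sits around the reacting atoms. C7 is bonded to the ring carbon that carries both the ester group and the methylthio group, and C9 is bonded to a methylene. C7 also holds N5, C9 holds N1, and those two nitrogens are joined by a double bond. On the other side of the ring, C7 is bonded to C3 and C9 to C8, with a double bond between C3 and C8. The carbon skeleton of the reactant is a six-membered ring, and the two nitrogens bridge it. Reading across the arrow, we see C9-N1 and N5-C7 break, C9-C8 and C7-C3 rise to double bonds, C3-C8 drop to a single bond, and N1-N5 rise to a triple bond, while the two nitrogens leave as a molecule of their own. As drawn, from left to right, this step is a retro-Diels-Alder loss of dinitrogen from the bicyclic adduct of an azine and an alkene.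

What should we make of that from the structures alone? From the structures one would expect a single transition state and no intermediate, so the path should run in one stage. The forecaster reasoned that the loss of so stable a molecule should release a great deal of energy, so the transition state should come early. The forecaster argued that the ester group near C7 could stabilise developing electron deficiency there, so N5-C7 should loosen ahead of C9-N1; that premise is mistaken, since an ester withdraws electrons and would destabilise such a deficiency. The forecaster assumed that the double bond already in the ring should help the loss of dinitrogen, and that the barrier should be lowered by it.

Now we walk the path, and we fix our terms on the board. The setting, unless another is named: electronic energy, B3LYP-D3(BJ)/def2-SVP, the gas phase, with a barrier measured from the minimum at the reactant end of the path. Bond orders are Wiberg bond orders in the IAO basis and charges are IAO charges. Where does the transition state lie? The transition state is reached at 23% of the stretch of the path in which the bonds change. For the position of this saddle point, the blind forecast that the transition state would be early holds: at the transition state the two breaking bonds stand, on average, at 34% of their change in bond order; under 40% counts as early and over 60% as late, so it is early; the per cent of the stretch measures something else, the place on the way. Now we put our eye on C9-N1 and N5-C7: 25% into the stretch of the path in which the bonds change, the electronic energy at B3LYP-D3(BJ)/def2-SVP in the gas phase stands at 5.3 kcal/mol above the minimum at the reactant end of the path; C9-N1 is 1.78 Å long (bond order 0.61), N5-C7 is 1.84 Å long (0.57).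

How high is the climb? We write down a barrier of 8.5 kcal/mol above the minimum at the reactant end of the path, in electronic energy at ωB97M-V/def2-TZVP//B3LYP-D3(BJ)/def2-SVP in the gas phase. Next to it goes a barrier of 5.3 kcal/mol above the minimum at the reactant end of the path, in electronic energy at B3LYP-D3(BJ)/def2-SVP in the gas phase. The blind forecast of 24.0 kcal/mol for the barrier in electronic energy above the minimum at the reactant end of the path at B3LYP-D3(BJ)/def2-SVP in the gas phase lies 18.7 kcal/mol over the calculated value.

Do C9-N1 and N5-C7 change together or one after the other? N5-C7 and C9-N1 are about equally far along at the transition state. On the sequence of those two bonds, the blind forecast that N5-C7 would change before C9-N1 along the path stays open: the calculation does not settle it. The forecast that the path would run in one stage holds: the path runs in one stage.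

Then we return to C9-N1 and N5-C7: 98% into the stretch of the path in which the bonds change, the electronic energy at B3LYP-D3(BJ)/def2-SVP in the gas phase stands at 28.8 kcal/mol below the minimum at the reactant end of the path; C9-N1 is 2.53 Å long (bond order 0.05), N5-C7 is 2.49 Å long (0.05). The point at 98% of that stretch is not the path's end: its energy stands 13.1 kcal/mol above the minimum at the product end of the path. The calculation finds a reaction energy that comes to -41.9 kcal/mol between the minima at the two ends of the path, in electronic energy at B3LYP-D3(BJ)/def2-SVP in the gas phase.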